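`FC(F)(F)[C:3]#[N+:6][O-:1].FC(F)[C:7](C(F)(F)F)=[O:8]`

When only the group on C3 changes, what else in this reaction changes along with the barrier?

Start with the reaction as drawn for one member, the trifluoromethyl one: `FC(F)(F)[C:3]#[N+:6][O-:1].FC(F)[C:7](C(F)(F)F)=[O:8]>>FC(F)[C@@:7]1(C(F)(F)F)[O:1][N:6]=[C:3](C(F)(F)F)[O:8]1`. Read it from the left. You have a nitrile oxide, `[O-:1][N+:6]#[C:3]C(F)(F)F`, and a ketone, `[O:8]=[C:7](C(F)F)C(F)(F)F`. Keep your eye on the labels, which stay the same in all four members. C3 is the carbon of the nitrile oxide, N6 sits next to it, and O1 is the oxygen on N6. In the ketone, C7 is the carbonyl carbon and O8 is its oxygen. C7 also bears a trifluoromethyl group and a difluoromethyl group, and this ketone is the same throughout the series.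

Which atom meets which? Read it off the product, `FC(F)[C@@:7]1(C(F)(F)F)[O:1][N:6]=[C:3](C(F)(F)F)[O:8]1`. O8 sits on C3, and O1 sits on C7. Two bonds form: C3-O8 and O1-C7. Nothing leaves, and every atom of both molecules turns up in the product. O8-C7 drops to a single bond, and C3-N6 is drawn triple on the left and double on the right. Go round the new ring on the board and you pass C3, N6, O1, C7 and O8, then back to C3: five atoms. At the transition state, too, the reacting atoms of every member form a ring of five atoms. In the product, C7 carries four different groups.

What differs, then? The group on C3, and nothing else. Beside the trifluoromethyl member you have three further nitrile oxides: the chloro member starts from `[O-:1][N+:6]#[C:3]Cl`, the hydrogen member from `[CH:3]#[N+:6][O-:1]` and the bromo member from `[O-:1][N+:6]#[C:3]Br`. You can sort them by the atom bonded to C3. In the chloro and bromo members it is a halogen. In the trifluoromethyl member it is a carbon that carries three fluorine atoms. In the hydrogen member it is a hydrogen. Do not confuse the two trifluoromethyl groups of that member: the one on C7 belongs to the ketone, and the one on C3 is the group that varies.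

Now place the varied group on the ring. C3 has N6 and O8 as its ring neighbours, and neither O1 nor C7 is directly linked to it. So the group stands on one end of the new bond C3-O8, and on neither end of the new bond O1-C7. That leaves us with some plain questions, and we take them one at a time. How high is each barrier? How long are the two new bonds at the transition state? How far has each of them come? And how large is the reaction energy?

How high, then? Here is the convention for everything below: energies are given in electronic energy at ωB97M-V/def2-TZVP//B3LYP-D3(BJ)/def2-SVP in the gas phase, unless something else is named, and a barrier is counted from the separated molecules. In the calculation, in rising order of the barrier in electronic energy above the separated molecules at ωB97M-V/def2-TZVP//B3LYP-D3(BJ)/def2-SVP in the gas phase: the chloro member, 1.4 kcal/mol; the bromo member, 3.0 kcal/mol; the hydrogen member, 7.2 kcal/mol; the trifluoromethyl member, 8.4 kcal/mol. The whole series covers a range of 7.0 kcal/mol between the lowest and the highest value of the barrier in electronic energy above the separated molecules at ωB97M-V/def2-TZVP//B3LYP-D3(BJ)/def2-SVP in the gas phase in the series.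

Now take C3-O8, the new bond on the carbon that bears the varied group. Across the optimised structures, in rising order of the length of C3-O8 at the transition state: the trifluoromethyl member, 1.97 Å, and the hydrogen member, 1.98 Å, about the same; the bromo member, 2.02 Å, and the chloro member, 2.04 Å, about the same. Does the barrier go along with the C3-O8 distance at the transition state?

Among the four members, in every pair that differs in both, the lower barrier in electronic energy above the separated molecules at ωB97M-V/def2-TZVP//B3LYP-D3(BJ)/def2-SVP in the gas phase goes with the longer C3-O8 distance at the transition state; in two further pairs the barrier differs though that distance does not.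

Turn now to O1-C7, the other new bond. On the computed saddle points, in rising order of the length of O1-C7 at the transition state: the bromo member, 2.04 Å, and the chloro member, 2.06 Å, and the hydrogen member, 2.06 Å, about the same; the trifluoromethyl member, 2.11 Å. You can also set the two new bonds side by side inside each member. C3-O8 at the transition state of the trifluoromethyl member, 1.97 Å, is shorter than O1-C7, 2.11 Å, and C3-O8 at the transition state of the hydrogen member, 1.98 Å, is shorter than O1-C7, 2.06 Å. C3-O8 at the transition state of the chloro member, 2.04 Å, and O1-C7, 2.06 Å, are about the same, and C3-O8 at the transition state of the bromo member, 2.02 Å, and O1-C7, 2.04 Å, are about the same.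

Distances are one gauge, bond orders another, and by bond order is meant the Wiberg bond order in the IAO basis, at B3LYP-D3(BJ)/def2-SVP. How far along the path do the four saddle points stand? In the calculation, the transition state is early in all four members. Take the members in turn, and read each pair of new bonds for yourself. C3-O8 has made 29% of its change in bond order at the transition state of the trifluoromethyl member, and O1-C7 has made 30% of its change in bond order. Likewise, C3-O8 has made 24% of its change in bond order at the transition state of the chloro member, and O1-C7 has made 30% of its change in bond order. Then C3-O8 has made 29% of its change in bond order at the transition state of the hydrogen member, and O1-C7 has made 31% of its change in bond order. Next, C3-O8 has made 26% of its change in bond order at the transition state of the bromo member, and O1-C7 has made 32% of its change in bond order.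

One quantity is left, and it belongs to the reaction as a whole: how much energy separates the two sides? As computed, in rising order of the reaction energy in electronic energy between the separate, relaxed molecules of the two sides at ωB97M-V/def2-TZVP//B3LYP-D3(BJ)/def2-SVP in the gas phase: the chloro member, -52.7 kcal/mol; the bromo member, -49.5 kcal/mol; the trifluoromethyl member, -46.5 kcal/mol; the hydrogen member, -44.8 kcal/mol. Does the barrier go along with the reaction energy?

Among the four members, in five of the six pairs that differ in both, the lower barrier in electronic energy above the separated molecules at ωB97M-V/def2-TZVP//B3LYP-D3(BJ)/def2-SVP in the gas phase goes with the lower reaction energy between the separate, relaxed molecules of the two sides, in the other one with the higher.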